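What could the forecaster see, and what was hidden from it? It had the two drawn structures, the product, the list of bonds that change, and the kind of calculation that would be asked for. It had no energy, no length and no bond order. The names come next: partner A is `C/[CH:4]=[CH:2]\[CH3:6]`, which bears H6, C2, C4 and C6, and partner B is `O[C:7]#[C:5]O`, which bears C5 and C7.

What do the drawings alone demand? The hydrogen H6 sits on the methyl carbon C6, next to the double bond C4-C2. In the product the bond C6-H6 breaks and H6-C7 forms. A new carbon-carbon bond, C4-C5, forms as well. The bond C4-C2 drops to a single bond, C5-C7 drops from a triple to a double bond, and C6-C2 rises to a double bond. The atoms C4, C2, C6, H6, C7 and C5 close a ring of six in the transition state. Each carbon of the triple bond carries a hydroxy group.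

How did the forecaster get from there to a barrier? The forecaster reasoned that the oxygen lone pairs would push electrons into the triple bond and would make it a poor acceptor. It reasoned that the alkene, bearing only alkyl groups, would bring no help of its own. The forecaster expected a demanding step on both counts, and it expected the weak complex before the climb to soften it somewhat. It thought the hydroxy group on C7 might make that carbon a tolerable place for the hydrogen to land.

And the geometry? The forecaster pictured a roughly even change of all bonds around the ring. It guessed a distance for C4-C5 and a distance for H6-C7 on that footing. The forecaster judged that the transition state would be central.

What has to be known to test this? The distances come up at the start. At the saddle point the calculation gives lengths of 1.56 Å for H6-C7 and 2.18 Å for C4-C5 and 1.25 Å for C6-H6 at the transition state. For scale, the calculation places C6-H6 at 1.10 Å at the reactant end of the path, and on the other side H6-C7 at 1.09 Å at the product end of the path and C4-C5 at 1.51 Å.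

Lengths do not say how much bonding there is, and for that a convention is needed: charges are IAO charges and bond orders are Wiberg bond orders in the IAO basis. The calculation then finds that H6-C7 stands at 29% of its change in bond order at the transition state, that C4-C5 stands at 33% of its change in bond order and that C6-H6 stands at 33% of its change in bond order. Over the ring, the three forming and breaking bonds have made 32% of their change in bond order on average. How evenly do the bonds move? The calculation gives a synchronicity of 0.96 at the transition state, and along the path the bonds change in one stage.

Which way does charge flow between the two molecules? According to the calculation, partner A has given up 0.15 e of charge at the transition state.

What moves when the system crosses the top? The calculation yields a single imaginary frequency of 839i cm-1. Within that mode, H6-C7 makes up 63% of the stretching of the three forming and breaking bonds in the imaginary mode, and C4-C5 makes up 6% of the stretching of the three forming and breaking bonds in the imaginary mode.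

Only now do energies matter, and an energy needs a convention: what follows is electronic energy at B3LYP-D3(BJ)/def2-SVP in the gas phase wherever nothing else is named, with each barrier counted from the complex of the two partners. On the orbital side, the gap from the HOMO of partner A to the LUMO of partner B, 7.3 eV, is larger than the gap from the HOMO of partner B to the LUMO of partner A, 7.0 eV. For the height, the calculation gives a barrier of 38.2 kcal/mol in electronic energy above the complex of the two partners at B3LYP-D3(BJ)/def2-SVP in the gas phase. For the whole step it gives a reaction energy of -50.4 kcal/mol in electronic energy between the minima at the two ends of the path at B3LYP-D3(BJ)/def2-SVP in the gas phase.

Now the guesses, one at a time. On the height of the climb: the blind forecast of 38.0 kcal/mol for the barrier in electronic energy above the complex of the two partners at B3LYP-D3(BJ)/def2-SVP in the gas phase came out 0.2 kcal/mol too low, which counts as a hit. On the carbon-carbon distance: the blind forecast of 2.18 Å for C4-C5 at the transition state came out exactly right, which counts as a hit. On the distance from the hydrogen to its new carbon: the forecast of 1.45 Å for H6-C7 came out 0.11 Å too short, which counts as a hit. On the place of the saddle point along the way: the blind forecast that the transition state would be central does not hold: the transition state is early.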